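The groups at the reacting atoms can be read straight off the drawing: `COC(=O)[C:1]1=[C:4](F)[C@H:2]2O[C@@H:6]1[CH:7]=[CH:9]2>>COC(=O)[C:1]#[C:4]F.o1[cH:2][cH:9][cH:7][cH:6]1`. C1 carries the methyl ester, attached through its carbonyl carbon. C4 carries a fluorine atom. C1 and C4 are joined by a double bond, and the ester and the fluorine are the only groups on it outside the ring. C2 and C6 each carry one hydrogen and share the bridging oxygen, which sits directly on both of them. C7 and C9 each carry one hydrogen and are joined by the other double bond of the bicycle. In the ring, C2 stands next to C4, the carbon with the fluorine, and C6 stands next to C1, the carbon with the ester.

The step drawn here, read from left to right, is a retro-Diels-Alder loss of an alkyne from a 7-oxanorbornadiene to a furan.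

Start by counting the rings of the reactant. A six-membered carbon ring runs through C1, C4, C2, C9, C7 and C6. The oxygen bridges that ring from C2 to C6, and this closes two five-membered rings that share the oxygen. Two bonds break: C2-C4 and C6-C1. The two breaking bonds are different as drawn: C2-C4 ends on the carbon with the fluorine, and C6-C1 ends on the carbon with the ester. Once both have gone, one molecule has become two. The piece that holds C1 and C4 leaves as `COC(=O)[C:1]#[C:4]F`, with the ester and the fluorine still in their places. The piece that holds C2, C9, C7, C6 and the oxygen is `[cH:7]1[cH:9][cH:2]o[cH:6]1`. Both carbon-oxygen bonds of the bridge are present on each side of the arrow, and the bridging oxygen ends up as the ring oxygen of the furan. No pair of atoms that started unbonded ends up bonded, so everything else is a change of bond order. C1-C4 rises to a triple bond. C2-C9 rises to a double bond, and C7-C6 rises to a double bond. C9-C7 drops to a single bond. How far have C2-C4 and C6-C1 come at the saddle point, and how does this step stand among others of its class?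

At B3LYP-D3(BJ)/def2-SVP in the gas phase: electronic energies, counted from the minimum at the reactant end of the path; a bond's progress is the share made of its change in Wiberg bond order between the path's two ends. 42.3 kcal/mol up to the saddle point, +24.1 kcal/mol from end to end of the path. The saddle point in numbers: C2-C4 1.81 Å (bond order 0.56) and C6-C1 2.77 Å (bond order 0.16). There the two breaking bonds have come 62% of their way on the mean; in its class, 90 steps computed alike, the median is 60% and eight of ten lie between 59% and 62%: this step lies at the upper edge of that span, within a point of its end. Halved at the median of their reaction energies, +11.2 kcal/mol, these steps show a median of 60% at the saddle points of the less uphill half and of 61% in the other half: within a point of each other: in this class the two halves do not part; this step is of the more uphill half. Beside two other classes computed alike, from the most downhill on, each with its median reaction energy and the median of how far the bonds have come at its saddle points: 45 steps of the kind an addition of a singlet carbene to an alkyne (a cyclopropene forms): -66.8 kcal/mol, 26%; 54 steps of the kind a ring closure of an alpha-diazoimine to a 1,2,3-triazole: -22.4 kcal/mol, 20%; this step's own class, 90 steps: +11.2 kcal/mol, 60%. On a next step of this step's class allow for 2 points to either side of the class's median: eight of ten or more of its steps lie within that. With the geometries unchanged, a better level, ωB97M-V/def2-TZVP, gives this step a barrier of 50.4 kcal/mol and a reaction energy of +29.0 kcal/mol. At ωB97M-V/def2-TZVP the median reaction energy for this step's class would be about +14 kcal/mol in place of +11.2 kcal/mol.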